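Which bonds have to be made and broken in `FC(F)(F)[C:3]1=[CH:9][C@@H:5](c2ccccc2)[O:2]1>>FC(F)(F)[C:3](/[CH:9]=[CH:5]/c1ccccc1)=[O:2]`? As drawn, from left to right, this step is a four-electron ring opening of a 2H-oxete. The reactant, `FC(F)(F)[C:3]1=[CH:9][C@@H:5](c2ccccc2)[O:2]1`, is a four-membered ring of one oxygen and three carbons, with one carbon-carbon double bond inside the ring. Within that ring, O2 is joined to C3 and to C5, while C9 is doubly bonded to C3 and singly bonded to C5. In the reactant, C3 carries the trifluoromethyl group, C9 carries one hydrogen, and C5 carries a phenyl group and one hydrogen. C5 is a stereocentre, drawn with one defined configuration. The product, `[O:2]=[C:3](/[CH:9]=[CH:5]/c1ccccc1)C(F)(F)F`, is an open-chain ketone with a carbon-carbon double bond attached to its carbonyl carbon. O2-C5 breaks, and this is the one connection between atoms that is lost. No pair of atoms that is unbonded in the reactant is bonded in the product. O2-C3 rises to a double bond, which is the carbonyl group of the ketone. C3-C9 drops to a single bond. C9-C5 rises to a double bond, drawn with C3 and the phenyl group on opposite sides, and C5 is no stereocentre in the product. The geometries come from B3LYP-D3(BJ)/def2-SVP and stay the same at both levels; all energies are electronic energies in the gas phase; by reaction energy is meant the difference between the reactant and the product, each at its lowest located minimum. For this step the calculation gives a reaction energy of -33.3 kcal/mol at B3LYP-D3(BJ)/def2-SVP and of -27.6 kcal/mol at ωB97M-V/def2-TZVP: a shift of +5.7 kcal/mol. For this class (319 counted steps), the shift has a median of +4.3 kcal/mol, eight of ten from +2.6 kcal/mol to +5.8 kcal/mol; this step, one of those counted, lies inside that span. For a further step of this class, its reaction energy at B3LYP-D3(BJ)/def2-SVP plus 4.3 kcal/mol stands for the one at ωB97M-V/def2-TZVP, with a margin of 1.7 kcal/mol (how far that span reaches from its median); it is the shift's spread that the margin measures: how near either level comes to the true value is another matter. Applied to this step, the rule turns -33.3 kcal/mol into -29.0 kcal/mol (plus 4.3 kcal/mol); at ωB97M-V/def2-TZVP the calculation gives -27.6 kcal/mol; the difference, 1.4 kcal/mol, is inside the margin.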